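Take a look at the structures as drawn, and start with what stands on the reacting atoms: `O=[c:7]1[o:5][c:1](-c2ccccc2)[n:4][n:8]1-c1ccoc1>>O=[C:7]=[O:5].c1ccc([C:1]#[N+:4][N-:8]c2ccoc2)cc1`. The step drawn here, read from left to right, is a loss of carbon dioxide from a 1,3,4-oxadiazol-2(3H)-one to a nitrile imine.

What do you see on the left? You see one molecule, built round a five-membered ring of C7, O5, C1, N4 and N8. C7 carries an oxygen outside the ring, a carbonyl oxygen with no label, and is bonded to O5 and to N8. C1 carries a phenyl ring, and its ring neighbours are O5 and N4. N8 carries a furan ring, joined through a furan carbon that has no bond to the furan oxygen. N4 carries no substituent at all. Which of these five ring atoms holds a hydrogen? None of them.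

Which bonds change? Two bonds break: C1-O5 and N8-C7. Where do they lie in the ring? They are separated by C7-O5 on one side, and by C1-N4 and N4-N8 on the other. The ring therefore comes apart into two fragments, one of C7 and O5, the other of C1, N4 and N8.

What is new on the right? C7-O5 rises to a double bond, and C7, still holding its carbonyl oxygen, now stands at the centre of carbon dioxide. The other fragment is an open chain: C1 keeps the phenyl ring and has a triple bond to N4, which bears a formal positive charge, and N8 keeps the furan ring and bears a formal negative charge.

On geometries from B3LYP-D3(BJ)/def2-SVP throughout: electronic energies in the gas phase, with barriers from the reactant at its lowest located minimum. From M06-2X/def2-TZVP to ωB97M-V/def2-TZVP this step's barrier goes from 58.9 kcal/mol to 60.3 kcal/mol: by +1.4 kcal/mol. Its class, 54 steps computed alike, has a median of +0.7 kcal/mol for that change, with eight of ten from +0.5 kcal/mol to +1.4 kcal/mol: this step lies at the upper edge of that span. In eight of ten or more of these steps the class's median, added to the barrier at M06-2X/def2-TZVP, gave the barrier at ωB97M-V/def2-TZVP to within 0.7 kcal/mol: on a next step of the class computed alike allow for that much. On this step itself 58.9 kcal/mol with the median added gives 59.6 kcal/mol, 0.7 kcal/mol from the 60.3 kcal/mol at ωB97M-V/def2-TZVP: within that allowance; without the median added the miss is 1.4 kcal/mol; this step is itself among the 54 steps counted.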